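One group differs between the two reactions, and I start from it. The vinyl member begins from `C=C/[CH:1]=[N+:5](\C)[CH2-:9]`, the methyl member from `C/[N+:5]([CH2-:9])=[CH:1]\C`. C1 carries the vinyl group in the one and the methyl group in the other. Nothing else changes. The partner in both is `CS[C:6]#[C:3]C`, a triple bond with a methyl group on C3 and a methylthio group on C6.

I read the bonds off the drawing. C1 and C9 both hang on N5. C1-C3 forms. C9-C6 forms in the same step. C1-N5 drops to a single bond, and C3-C6 drops to a double bond. The product carries a ring of five atoms: C1, C3, C6, C9 and N5. The changed group sits directly on an atom that gains a bond.

I write down what is open. What does the swap do to the barrier? Does the bond at C1 respond? Does the bond at C9, at the other end, respond? How evenly do the two bonds change?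

I take the barrier now. Energies are given in electronic energy at ωB97M-V/def2-TZVP//B3LYP-D3(BJ)/def2-SVP in the gas phase, unless something else is named, and a barrier is counted from the separated molecules. For this swap, going from the vinyl member to the methyl member lowers the barrier in electronic energy above the separated molecules at ωB97M-V/def2-TZVP//B3LYP-D3(BJ)/def2-SVP in the gas phase by 1.8 kcal/mol, from -1.4 kcal/mol to -3.2 kcal/mol.

I turn to the two transition states and go bond by bond. The bond orders are of Wiberg's kind, in the IAO basis, at B3LYP-D3(BJ)/def2-SVP. I go to the changed carbon and C1-C3. The share of its change in bond order that C1-C3 has made at the transition state of the vinyl member, 17%, and that at the transition state of the methyl member, 15%, are about the same. I take that as the finding and move on. Then the bond at the other end of the new ring, C9-C6. The share of its change in bond order that C9-C6 has made at the transition state of the vinyl member, 22%, is larger than that at the transition state of the methyl member, 13%. I want both bonds in one figure. The mean share of their change in bond order that the two forming bonds have made at the transition state of the methyl member, 14%, is smaller than that at the transition state of the vinyl member, 20%.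

Inside each member, which bond is further along? C9-C6 and C1-C3 are about equally far along at the transition state of the vinyl member, and C1-C3 and C9-C6 are about equally far along at the transition state of the methyl member. How evenly do the two change? The synchronicity at the transition state of the vinyl member, 0.89, is smaller than that at the transition state of the methyl member, 0.95. Where on the path does each saddle point stand? The transition state is early in both members. Where does the step end? The reaction energy in electronic energy between the separate, relaxed molecules of the two sides at ωB97M-V/def2-TZVP//B3LYP-D3(BJ)/def2-SVP in the gas phase for the vinyl member, -83.6 kcal/mol, is higher than that for the methyl member, -91.9 kcal/mol. Back to the barriers: the barrier in electronic energy above the separated molecules at B3LYP-D3(BJ)/def2-SVP in the gas phase for the methyl member, -5.6 kcal/mol, is lower than that for the vinyl member, -3.6 kcal/mol.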